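`[CH:7]#[N+:1][O-:5].C=CC(=O)[CH:8]=[CH2:6]>>C=CC(=O)[C@H:8]1[O:5][N:1]=[CH:7][CH2:6]1`

`Br[C:7]#[N+:1][O-:5].C=CC(=O)[CH:8]=[CH2:6]>>C=CC(=O)[C@@H:8]1[O:5][N:1]=[C:7](Br)[CH2:6]1`

Read from left to right, both reactions drawn here are of one class: each is a 1,3-dipolar cycloaddition of a nitrile oxide to an alkene.

A single substituent separates the two structures: the hydrogen member has a hydrogen atom on C7 of the nitrile oxide, and the bromo member has a bromine atom at that position. In each nitrile oxide, C7 is triply bonded to N1, which carries a formal positive charge and is singly bonded to O5, which carries a formal negative charge. The alkene partner is the same in both members: a ketone whose carbonyl carbon bears two vinyl groups. One vinyl group reacts through C8, the carbon attached to the carbonyl group, and C6, its terminal methylene carbon; the other vinyl group and the carbonyl group stay as drawn. Two bonds form, C7-C6 and O5-C8, and no bond breaks. The varied group therefore stands directly on an atom of a new bond, C7. C6-C8 drops to a single bond, and C7-N1, drawn triple in the nitrile oxide, is drawn double in the product. Each product holds a five-membered ring of O5, N1, C7, C6 and C8, with the remaining vinyl ketone unit attached at C8.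

The zero of both barriers is the separated molecules; at 1.0 kcal/mol or less a gap counts as too close to call; the barriers are given in electronic energy, in the gas phase; each structure is the one optimised at B3LYP-D3(BJ)/def2-SVP, whatever the level of its energy.

At M06-2X/def2-TZVP one finds a barrier of 11.9 kcal/mol for the hydrogen member and of 9.0 kcal/mol for the bromo member: the two lie 2.9 kcal/mol apart, and the bromo member has the lower barrier.

For the hydrogen member the barrier at ωB97M-V/def2-TZVP is 10.2 kcal/mol, for the bromo member it is 6.5 kcal/mol; the gap is 3.7 kcal/mol, and the lower barrier is the bromo member's.

The barriers move by -1.7 kcal/mol for the hydrogen member and by -2.5 kcal/mol for the bromo member between M06-2X/def2-TZVP and ωB97M-V/def2-TZVP; the bromo member's barrier less the hydrogen member's makes a gap of -2.9 kcal/mol before the change and of -3.7 kcal/mol after, a move of 0.8 kcal/mol.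

Taking the counted pairs of the class together, 865 pairs of 961 reactions, barriers move by 3.1 kcal/mol in the median, gaps by 0.2 kcal/mol, each taken without its sign; in eight of ten pairs the gap moves by 0.6 kcal/mol at most; where the gap is called at M06-2X/def2-TZVP, in 479 pairs, the order holds at ωB97M-V/def2-TZVP in 462, turns in none and is too close to call in 17; this pair is among those counted.

Turning to a further pair of the class, the gap at ωB97M-V/def2-TZVP is usually found within 0.6 kcal/mol of the gap at M06-2X/def2-TZVP; the barriers themselves move at least twice as far: 3.1 kcal/mol in the median against 0.2 kcal/mol; what is counted is what the change of level does to a pair's gap, not the error of either level.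

Here the gap moves by 0.8 kcal/mol, which is beyond the allowance of 0.6 kcal/mol; the pair's order holds: the bromo member has the lower barrier at M06-2X/def2-TZVP and at ωB97M-V/def2-TZVP.

How often such an estimate holds was counted on some computed cases of the class; for further cases it may hold less often.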